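I begin with the bonds in `c1c2c(cc(cc2)[C@H]2C[C:8](=[CH2:4])C(=O)O2)ccc1.[CH:3]1CCCCC1>>[C@@H]1(c2cc3c(cccc3)cc2)OC([C:8](C1)[CH2:4][CH:3]1CCCCC1)=O`. C4-C3 forms. C4-C8 turns into a single bond. No bond breaks as drawn.

As drawn, the step is an attack of a carbon radical on the methylene end of an alkene that bears a carbonyl group.

Now the neighbours. The cyclohexyl radical is a six-membered ring. Its radical carbon is C3, and C3 carries one hydrogen. C4 is the methylene end of the alkene and carries two hydrogens. C8 is the other alkene carbon. The substrate holds a five-membered ring. C8 belongs to that ring, bonded to the carbonyl carbon on one side and to a ring methylene on the other. Beyond that methylene stands the carbon with the naphthyl group, and it is bonded to the ring oxygen. In the product, as drawn, the radical centre sits on C8, beside the carbonyl carbon.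

I have four questions. How close are C4 and C3 in the transition state? How far has C4-C8 stretched there? What is the barrier? Where does the step finish?

I need a reference for the alkene bond. I take C4-C8 measuring 1.32 Å at the reactant end of the path. For the saddle point, the calculation finds a C4-C3 separation of 2.38 Å in the transition structure, alongside C4-C8 measuring 1.35 Å at the transition state. I note the other side too: C4-C3 measuring 1.55 Å at the path's end, with a C4-C8 length of 1.48 Å in the path's last minimum.

Geometry is done, so I turn to energies. I fix the setting: gas-phase free energy (Grimme's treatment of low modes, at 298 K and 1 atm), with barriers measured from the complex of the two partners. Behind the energies and geometries stands OrbMol v2, which is a neural network potential.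

How large is the barrier? The computation finds a barrier of 4.4 kcal/mol. Only one starting arrangement and conformer of the partners was followed.

Where does the step finish? I write down a -26.6 kcal/mol reaction energy from one end of the path to the other. The potential was built to copy ωB97M-V with def2-TZVPD.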